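`CC(C)/[CH:2]=[S+:5]/[O-:8].C[C:9](C=O)=[CH2:6]>>CC(C)[C@@H:2]1[S:5][O:8][CH2:6][C@@:9]1(C)C=O`

`CC(C)/[CH:2]=[S+:5]/[O-:8].CS(=O)(=O)[C:9](C)=[CH2:6]>>CC(C)[C@H:2]1[S:5][O:8][CH2:6][C@:9]1(C)S(C)(=O)=O`

The two reactions shown share their class: either one, taken from left to right as drawn, is a 1,3-dipolar cycloaddition of a sulfine (a thiocarbonyl oxide) to an alkene.

Common to the formyl member and the methylsulfonyl member is the sulfine on the left-hand side: C2 bears a hydrogen and an isopropyl group and is doubly bonded to S5, which carries the formal positive charge, and S5 is bonded to O8, which carries the formal negative charge. The other reactant in each member is an alkene whose methylene end is C6 and whose other carbon, C9, bears a methyl group. The right-hand side of each member is one neutral molecule, a ring of five atoms running C2, S5, O8, C6, C9. This ring contains two bonds absent from the left-hand side: C2-C9 and O8-C6 form. C2-S5 drops to a single bond, C9-C6 drops to a single bond, and the two formal charges are gone. The one group that is changed is the second substituent on C9: a formyl group in the formyl member, and a methylsulfonyl group, joined to C9 through its own sulfur, in the methylsulfonyl member. On the left-hand side this group sits on C9, an atom whose bonds change, and on the right-hand side it sits on that atom still, now a ring carbon bonded to C2 and C6.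

What is compared throughout is the electronic reaction energy in the gas phase; reaction energies are ranked with their signs, the more negative being the lower, and not ranked at 1.0 kcal/mol or less apart; a reaction energy is, for both members, the difference between the separate, relaxed molecules of the two sides, left-hand side subtracted from right-hand side; reactants and products keep the structures optimised at B3LYP-D3(BJ)/def2-SVP, at whichever level their energy is computed.

For the reaction energy at B3LYP-D3(BJ)/def2-SVP the calculation returns -37.3 kcal/mol for the formyl member and -47.8 kcal/mol for the methylsulfonyl member; the difference comes to 10.5 kcal/mol, and the lower value belongs to the methylsulfonyl member.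

Taken at B3LYP-D3(BJ)/def2-TZVP, the reaction energy is -18.6 kcal/mol in the formyl member's case and -25.1 kcal/mol in the methylsulfonyl member's; the two differ by 6.5 kcal/mol, with the methylsulfonyl member the lower.

Subtracting the formyl member's reaction energy from the methylsulfonyl member's gives the energy of a formal exchange: the methylsulfonyl member's reaction forwards, the formyl member's backwards.

Putting B3LYP-D3(BJ)/def2-TZVP in place of B3LYP-D3(BJ)/def2-SVP shifts the formyl member's reaction energy by +18.7 kcal/mol and the methylsulfonyl member's by +22.7 kcal/mol: the difference goes from -10.5 kcal/mol to -6.5 kcal/mol, a change of 4.0 kcal/mol.

The count for this class covers 480 pairs built from 376 reactions: a reaction energy shifts by 18.3 kcal/mol in the median, a difference by 0.6 kcal/mol (sizes only); eight in ten differences change by 1.5 kcal/mol at most; a lower member is named at B3LYP-D3(BJ)/def2-SVP in 374 pairs; at B3LYP-D3(BJ)/def2-TZVP that member stays lower in 329, gives way in 2, and the call is too close in 43; this pair was itself counted.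

Given a further pair from this class, the difference at B3LYP-D3(BJ)/def2-SVP is kept as the estimate at B3LYP-D3(BJ)/def2-TZVP, with 1.5 kcal/mol either way covering eight cases out of ten; of the 374 ranked pairs the ranking survives in 329; for a single reaction energy the median shift is 18.3 kcal/mol, two times the difference's 0.6 kcal/mol or more; agreement between the two settings is counted; the accuracy of either level is a separate matter.

For this pair the rule is off by 4.0 kcal/mol, a miss outside the 1.5 kcal/mol that covers eight pairs in ten; at B3LYP-D3(BJ)/def2-SVP as at B3LYP-D3(BJ)/def2-TZVP, the lower reaction energy belongs to the methylsulfonyl member.

How often such an estimate holds was counted on some computed cases of the class; for further cases it may hold less often.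

On the same geometries the more reliable ωB97M-V/def2-TZVP gives reaction energies of -29.3 kcal/mol for the formyl member and -34.4 kcal/mol for the methylsulfonyl member.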